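I start with the drawing: `C[Si](C)(C)C=[C:9]=[O:1].C[C:3](C)=[C:5]=O>>C[Si](C)(C)/C=[C:9]1\[O:1][C:5](=O)[C:3]1(C)C`. Two methyl groups sit on C3, and C5 next to it bears an oxygen. A trimethylsilyl group sits on the carbon next to C9, and C9 is doubly bonded to O1. The step drawn here, read from left to right, is a [2+2] cycloaddition of two ketenes to a 4-alkylidene beta-lactone (the diketene type). Two bonds form, C3-C9 and C5-O1. C3-C5 drops to a single bond. C9-O1 drops to a single bond. The product has a four-membered ring. That much I can read without help.

Now for what the structures might suggest. The forecaster reasoned that C3 would be the nucleophilic end of its ketene. It thought the two methyl groups would make C3 more electron-rich. It judged C9 to be the electrophilic site. C3 should reach for C9 first. O1 should then close onto C5. The forecaster concluded that the two bond formations would be strongly staggered. The forecaster expected a path in two stages through a single saddle. The forecaster expected a central transition state. The forecaster reasoned that the cumulene would have to bend, and that the methyl and silyl groups should ease the barrier.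

I commit to following the path now. Energies come next. Unless something else is named, an energy here is an electronic energy at B3LYP-D3(BJ)/def2-SVP in the gas phase, and a barrier is counted from the complex of the two partners. Bond orders come with them. Bond orders are Wiberg bond orders in the IAO basis.

My eyes go to C3-C9 and C5-O1. At 24% of the stretch of the path in which the bonds change the electronic energy at B3LYP-D3(BJ)/def2-SVP in the gas phase is 20.1 kcal/mol above the complex of the two partners, with C3-C9 at 2.03 Å (bond order 0.30), C5-O1 at 2.59 Å (0.04).

Where does the transition state lie? The transition state lies at 43% of the stretch of the path in which the bonds change. Next I weigh the two forming bonds, C3-C9 and C5-O1, at that saddle. The blind forecast that the transition state would be central holds: the two forming bonds have made 40% of their change in bond order at the transition state, on average: by that measure (under 40% early, over 60% late) it is central; where it lies on the way, in per cent of the stretch, is another measure.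

Do these two bonds change together or one after the other? The blind forecast that C3-C9 would change before C5-O1 along the path holds: along the path C5-O1 lags behind C3-C9.

Where along the stretch does each bond pass its midpoint? C3-C9 is half changed at 34% of the stretch of the path in which the bonds change, and C5-O1 is half changed at 70% of that stretch.

How many stages does the path have? The blind forecast that the path would run in two stages does not hold: the path has a single stage.

Now the height of the pass. The calculation gives a 25.0 kcal/mol barrier in electronic energy above the complex of the two partners at ωB97M-V/def2-TZVP//B3LYP-D3(BJ)/def2-SVP in the gas phase. Beside it stands a 25.3 kcal/mol barrier in electronic energy above the complex of the two partners at B3LYP-D3(BJ)/def2-SVP in the gas phase. The blind forecast of 23.0 kcal/mol for the barrier in electronic energy above the complex of the two partners at B3LYP-D3(BJ)/def2-SVP in the gas phase came out 2.3 kcal/mol too low.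

I return to C3-C9 and C5-O1 once more. At 100% of the stretch of the path in which the bonds change the electronic energy at B3LYP-D3(BJ)/def2-SVP in the gas phase is 5.4 kcal/mol below the complex of the two partners, with C3-C9 at 1.51 Å (bond order 0.94), C5-O1 at 1.44 Å (0.91). At 100% of that stretch the path is not yet at its end: the energy there lies 15.2 kcal/mol above the minimum at the product end of the path. The whole step has a reaction energy of -20.6 kcal/mol in electronic energy between the minima at the two ends of the path at B3LYP-D3(BJ)/def2-SVP in the gas phase.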